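`CC(=O)[N:1]=[S@@:4](C1OCCO1)[CH2:9][C:3](C)=[CH2:5]`

How high is the barrier of this step, and what does "the barrier" mean when one saddle point can be quoted as several numbers?

Let us start with the groups around the reacting atoms. N1 carries an acetyl group and is double-bonded to the sulfur S4. S4 carries a ring carbon flanked by two oxygens, and it also carries the allyl chain through C9. C9 is joined to C3, which bears a methyl group and a double bond to the methylene end C5.

Here is the step as drawn: `CC(=O)[N:1]=[S@@:4](C1OCCO1)[CH2:9][C:3](C)=[CH2:5]>>CC(=O)[N:1]([CH2:5][C:3](C)=[CH2:9])[S:4]C1OCCO1`.

The step drawn here, read from left to right, is a [2,3] rearrangement of an allyl sulfilimine to an N-allyl sulfenamide.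

C5-N1 forms and C9-S4 breaks. C3-C9 rises to a double bond, and C5-C3 and N1-S4 each drop to a single bond. In the product, N1 carries the acetyl group, C5 and S4, and S4 keeps its ring carbon.

What should that cost? From the structures alone, one would expect the acetyl group to draw electron density from N1 and raise the barrier a little. The forecaster reasoned that the two oxygens beside sulfur would make S4 readier to release C9 and would offset part of that. The methyl on C3 was thought to have a small net effect. For the overall energy, the forecaster argued that swapping the weak, polar sulfur-nitrogen double bond for a single bond and gaining an amide-type nitrogen-carbon bond should pay strongly. It expected the lost acetyl stabilisation of the reactant to temper that gain. It expected a clearly downhill step.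

Now to the saddle point itself. Here the level is ωB97M-V/def2-TZVP//B3LYP-D3(BJ)/def2-SVP in the gas phase, energies are told in electronic energy and a barrier is measured from the reactant at its lowest located minimum, save where something else is named. The calculation gives a barrier of 23.4 kcal/mol in electronic energy above the reactant at its lowest located minimum at ωB97M-V/def2-TZVP//B3LYP-D3(BJ)/def2-SVP in the gas phase. The blind forecast of 21.0 kcal/mol for the barrier in electronic energy above the reactant at its lowest located minimum at ωB97M-V/def2-TZVP//B3LYP-D3(BJ)/def2-SVP in the gas phase turned out 2.4 kcal/mol too low.

Keep one thing in mind as we go on: every figure that comes next belongs to this one saddle point, and what changes is the kind of energy. Zero-point energy is the vibrational energy that a molecule keeps even in its lowest vibrational state. With that term included, the saddle point stands at a barrier of 22.8 kcal/mol in electronic energy with zero-point energy above the reactant at its lowest located minimum at ωB97M-V/def2-TZVP//B3LYP-D3(BJ)/def2-SVP in the gas phase. Enthalpy is the next kind, with a barrier of 22.4 kcal/mol in enthalpy above the reactant at its lowest located minimum at ωB97M-V/def2-TZVP//B3LYP-D3(BJ)/def2-SVP in the gas phase. Going on to free energy, the saddle point carries a barrier of 24.4 kcal/mol in free energy (harmonic, 1 atm) above the reactant at its lowest located minimum at ωB97M-V/def2-TZVP//B3LYP-D3(BJ)/def2-SVP in the gas phase. The treatment of the low modes comes next, with a barrier of 23.5 kcal/mol in free energy (low modes after Grimme, 1 atm) above the reactant at its lowest located minimum at ωB97M-V/def2-TZVP//B3LYP-D3(BJ)/def2-SVP in the gas phase. The standard state is the last choice here, and it brings a barrier of 24.4 kcal/mol in free energy (harmonic, 1 M) above the reactant at its lowest located minimum at ωB97M-V/def2-TZVP//B3LYP-D3(BJ)/def2-SVP in the gas phase and a barrier of 23.5 kcal/mol in free energy (low modes after Grimme, 1 M) above the reactant at its lowest located minimum at ωB97M-V/def2-TZVP//B3LYP-D3(BJ)/def2-SVP in the gas phase.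

Where does the step lead? The path ends with a reaction energy that comes to -24.0 kcal/mol in electronic energy between the minima at the two ends of the path at ωB97M-V/def2-TZVP//B3LYP-D3(BJ)/def2-SVP in the gas phase. The same path also shows a reaction energy that comes to -29.6 kcal/mol in electronic energy between the minima at the two ends of the path at B3LYP-D3(BJ)/def2-SVP in the gas phase. The two species have a reaction energy that comes to -25.5 kcal/mol in electronic energy between the reactant and the product, each at its lowest located minimum at ωB97M-V/def2-TZVP//B3LYP-D3(BJ)/def2-SVP in the gas phase. The blind forecast of -22.0 kcal/mol for the reaction energy in electronic energy between the reactant and the product, each at its lowest located minimum at ωB97M-V/def2-TZVP//B3LYP-D3(BJ)/def2-SVP in the gas phase turned out 3.5 kcal/mol too high.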